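`C[C:7](C)=[S+:3][O-:9].COC(C[C:6]#[CH:2])OC>>COC(C[C:6]1=[CH:2][C:7](C)(C)[S:3][O:9]1)OC`

`C[C:7](C)=[S+:3][O-:9].c1ccc(C[C:6]#[CH:2])nc1>>C[C:7]1(C)[S:3][O:9][C:6](Cc2ccccn2)=[CH:2]1`

Each of the two reactions drawn here, read from left to right, is a 1,3-dipolar cycloaddition of a sulfine (a thiocarbonyl oxide) to an alkyne.

One group is all that changes between the two drawings: the dimethoxymethyl member carries a carbon bearing two methoxy groups and one hydrogen, and the 2-pyridyl member carries a pyridine ring, attached through the ring carbon next to its nitrogen. In both members that group hangs on a methylene carbon, and this methylene carbon is bonded to C6, the inner carbon of a terminal alkyne. C2 is the outer alkyne carbon, with its hydrogen. The group stands one atom away from C6, on no atom that gains a bond. The partner is the same small molecule in both: dimethyl sulfine, with two methyl groups on C7, C7 double-bonded to S3, a positive charge on S3 and a negative charge on O9. Two bonds form in both members: C7-C2 and O9-C6. The C7-S3 double bond drops to a single bond, and the C2-C6 triple bond becomes a double bond. Each product holds a neutral ring of five atoms: three carbons, one sulfur and one oxygen. In it, C7 keeps both methyl groups, C2 keeps its hydrogen, and C6 keeps the methylene carbon with the changed group outside the ring.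

Both members' barriers are counted from the separated molecules; no structure is optimised anew for either level: the geometries are those of B3LYP-D3(BJ)/def2-SVP; at 1.0 kcal/mol or less a gap counts as too close to call; the numbers compared are electronic energies in the gas phase.

The dimethoxymethyl member comes to a barrier of 10.9 kcal/mol at B3LYP-D3(BJ)/def2-SVP, the 2-pyridyl member to one of 11.8 kcal/mol; the gap, 0.9 kcal/mol, is too close to call.

The barriers at ωB97M-V/def2-TZVP are 21.4 kcal/mol for the dimethoxymethyl member and 23.0 kcal/mol for the 2-pyridyl member: the two lie 1.6 kcal/mol apart, and the dimethoxymethyl member has the lower barrier.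

Going from B3LYP-D3(BJ)/def2-SVP to ωB97M-V/def2-TZVP, the barrier of the dimethoxymethyl member moves by +10.5 kcal/mol, that of the 2-pyridyl member by +11.2 kcal/mol; taken as the 2-pyridyl member's barrier less the dimethoxymethyl member's, the gap is +0.9 kcal/mol at B3LYP-D3(BJ)/def2-SVP and +1.6 kcal/mol at ωB97M-V/def2-TZVP, a move of 0.7 kcal/mol.

With 562 pairs of 457 reactions of this class counted, a gap moves by 0.5 kcal/mol in the median where a barrier moves by 10.3 kcal/mol (sizes alone), and by 1.1 kcal/mol or less in eight pairs of ten; where the gap is called at B3LYP-D3(BJ)/def2-SVP, in 276 pairs, the order holds at ωB97M-V/def2-TZVP in 214, turns in none and is too close to call in 62; the count holds this pair too.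

With a further pair of the class in view, carry the gap over from B3LYP-D3(BJ)/def2-SVP to ωB97M-V/def2-TZVP unchanged and allow 1.1 kcal/mol, which covers eight cases of ten; against a gap's 0.5 kcal/mol, a barrier's own median move is 10.3 kcal/mol: twice as much or more; how true either level is lies outside these numbers.

The gap of this pair moves by 0.7 kcal/mol, which lies within the 1.1 kcal/mol of eight in ten; at B3LYP-D3(BJ)/def2-SVP the two are too close to call; at ωB97M-V/def2-TZVP the dimethoxymethyl member has the lower barrier.

How often such an estimate holds was counted on some computed cases of the class; for further cases it may hold less often.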